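A: How far does the barrier of this step differ from one level of theory to another?

B: Let us begin with the groups on the reacting atoms, in the reaction as drawn: `CC(=O)[C:2]#[N+:8][N-:7]C.COC[C:1]#[CH:4]>>COC[c:1]1[c:2](C(C)=O)[n:8][n:7](C)[cH:4]1`. In `C[N-:7][N+:8]#[C:2]C(C)=O`, C2 carries an acetyl group and is bonded to N8, while N7 carries a methyl group. In `[CH:4]#[C:1]COC`, C1 carries a methoxymethyl group, and C4 is the terminal alkyne carbon with its hydrogen.

As drawn, from left to right, this step is a 1,3-dipolar cycloaddition of a nitrile imine to an alkyne.

Two new bonds form, C2-C1 and N7-C4. The product is a five-membered ring that keeps all three groups. How high is the saddle point on the way there? What energy separates the minima at the two ends of the path? And what do those two numbers come to at each level?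

The saddle point and the minima on both sides were optimised at B3LYP-D3(BJ)/def2-SVP in the gas phase, and every other level is a single point on those geometries. Unless something else is named, barriers are counted from the complex of the two partners and given in electronic energy, in the gas phase, at B3LYP-D3(BJ)/def2-SVP. We start at the geometry's own level, where the calculation gives a barrier of 9.5 kcal/mol at B3LYP-D3(BJ)/def2-SVP in the gas phase, in electronic energy, above the complex of the two partners. For the whole step it yields a -108.9 kcal/mol reaction energy at B3LYP-D3(BJ)/def2-SVP in the gas phase, in electronic energy, between the minima at the two ends of the path.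

Now take B3LYP/6-31G(d), the other level with B3LYP in its name. The saddle point there comes out with a barrier of 10.1 kcal/mol at B3LYP/6-31G(d)//B3LYP-D3(BJ)/def2-SVP in the gas phase, in electronic energy, above the complex of the two partners. The two ends of the path are separated by a -106.2 kcal/mol reaction energy at B3LYP/6-31G(d)//B3LYP-D3(BJ)/def2-SVP in the gas phase, in electronic energy, between the minima at the two ends of the path. Set against the geometry's own level, from B3LYP-D3(BJ)/def2-SVP to B3LYP/6-31G(d)//B3LYP-D3(BJ)/def2-SVP the barrier, counted from the complex of the two partners, moves by 0.6 kcal/mol: the two values count as about the same; both barriers are in electronic energy in the gas phase.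

Then we change to a different functional name on the same basis set, PBE0-D3(BJ)/def2-SVP. This single point has a barrier of 9.0 kcal/mol at PBE0-D3(BJ)/def2-SVP//B3LYP-D3(BJ)/def2-SVP in the gas phase, in electronic energy, above the complex of the two partners. For the whole step we read a -120.4 kcal/mol reaction energy at PBE0-D3(BJ)/def2-SVP//B3LYP-D3(BJ)/def2-SVP in the gas phase, in electronic energy, between the minima at the two ends of the path. Once again against the geometry's own level, from B3LYP-D3(BJ)/def2-SVP to PBE0-D3(BJ)/def2-SVP//B3LYP-D3(BJ)/def2-SVP the barrier, counted from the complex of the two partners, moves by 0.5 kcal/mol: the two values count as about the same; both barriers are in electronic energy in the gas phase.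

The remaining level is ωB97X-D/def2-SVP. On the same structures the calculation arrives at a barrier of 11.6 kcal/mol at ωB97X-D/def2-SVP//B3LYP-D3(BJ)/def2-SVP in the gas phase, in electronic energy, above the complex of the two partners. The step as a whole comes to a -119.4 kcal/mol reaction energy at ωB97X-D/def2-SVP//B3LYP-D3(BJ)/def2-SVP in the gas phase, in electronic energy, between the minima at the two ends of the path. The last comparison completes the answer to your question: from B3LYP-D3(BJ)/def2-SVP to ωB97X-D/def2-SVP//B3LYP-D3(BJ)/def2-SVP the barrier, counted from the complex of the two partners, rises by 2.1 kcal/mol; both barriers are in electronic energy in the gas phase. Outside that comparison, ωB97M-V/def2-TZVP, which benchmarks usually find more accurate, gives this step a reaction energy of -112.3 kcal/mol on the same geometries.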